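`c1c(O/[CH:3]=[C:2](/C=C/[C@@H]2[C@@H]3[C@@H](C[C@H](OC(=O)c4ccc(cc4)-c4ccccc4)C3)OC2=O)[O:8][CH2:4][CH:6]=[CH2:7])ccc(c1)Cl`

The question: what barrier and what transition-state lengths for C7-C3 and C4-O8 belong to the step `c1c(O/[CH:3]=[C:2](/C=C/[C@@H]2[C@@H]3[C@@H](C[C@H](OC(=O)c4ccc(cc4)-c4ccccc4)C3)OC2=O)[O:8][CH2:4][CH:6]=[CH2:7])ccc(c1)Cl>>c1(O[C@@H:3]([CH2:7][CH:6]=[CH2:4])[C:2](/C=C/[C@@H]2[C@H]3C[C@H](C[C@H]3OC2=O)OC(c2ccc(cc2)-c2ccccc2)=O)=[O:8])ccc(Cl)cc1`?

The forecaster could see the structures, the bonds that change, the level and the medium, and it could see no number of the calculation. In kind, the step is a Claisen rearrangement of an allyl enol ether. In the reactant, O8 links C2 to the allyl carbon C4. C2 and C3 share a double bond, C6 and C7 share another, C3 carries the chlorophenoxy group and C2 carries the alkenyl chain. As drawn, C7-C3 forms and C4-O8 breaks. O8-C2 becomes a double bond, C2-C3 turns into a single bond, C6-C4 rises to a double bond and C7-C6 drops to a single bond.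

The forecaster reasoned that the alkenyl group on C2 would stabilise the transition state by conjugation. It thought that delocalisation into the extended pi system would help the breaking carbon-oxygen bond. The forecaster mistakenly thought that the aryloxy group should make C3 more nucleophilic, though a pi donor on C3 does that for the far carbon, C2. The group should also hinder the carbon where the new bond forms. The forecaster judged that its net effect would be a small lowering of the barrier. The distant lactone and biphenyl ester groups should play almost no electronic role. For the geometry, the forecaster expected bond breaking to outrun bond making. It reasoned that the donor and conjugating groups would favour a somewhat dissociative transition state. The forecaster thought that C7-C3 would stay long because the substituted terminus C3 would resist close approach.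

Now the energies. The neural network potential OrbMol v2 supplied both energies and geometries. The zero is the path's first minimum, in gas-phase electronic energy. For the step as a whole, the calculation returns a -22.1 kcal/mol reaction energy, between the two end minima. How high is the climb? The step has a barrier of 27.0 kcal/mol. The blind guess of 26.0 kcal/mol for the barrier lies 1.0 kcal/mol under the calculated value. The barrier belongs to a single initial conformer.

Now the saddle point. The bond orders are Wiberg values, from GFN2-xTB. On the side of the enol ether, the computation yields a bond order of 1.36 for C2-C3 in the transition state and a bond order of 1.38 for O8-C2. The allyl part has a bond order of 1.40 for C6-C4 and a bond order of 1.52 for C7-C6.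

The next bond to ask about is C4-O8. The reactant has C4-O8 of length 1.44 Å at the reactant end. Next comes a C4-O8 distance of 1.92 Å at the transition state, paired with a bond order of 0.42 for C4-O8. The forecast of 2.02 Å for C4-O8 is 0.10 Å longer than the calculated value.

The remaining bond is C7-C3. The product has a C7-C3 length of 1.53 Å at the path's product end. Set beside it stands a C7-C3 distance of 2.21 Å at the saddle point, paired with a bond order of 0.33 for C7-C3. The guess of 2.30 Å for C7-C3 is 0.09 Å longer than the calculated value. The potential was trained to match ωB97M-V in def2-TZVPD. The energy of the saddle point was lowered by three tenths of a kcal/mol, to agree with DFT on related steps.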